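How high is the barrier of this step, and where do I start counting it?

Let us take it slowly and begin with the drawing: `CO[Si:8]OC.C[SiH:2](C)C>>CO[SiH:8](OC)[Si:2](C)(C)C`. On the left, Si8 carries two methoxy groups and nothing else. Si2 carries three methyl groups and H2. On the right, Si8 holds both methoxy groups, Si2 and the former H2, and Si2 keeps its three methyl groups. Reading across, the Si8-Si2 bond forms, the Si8-H2 bond forms and the Si2-H2 bond breaks.

As drawn, from left to right, this step is an insertion of a silylene into the Si-H bond of a hydrosilane. The silylene in this step bears two groups bonded through oxygen on its silicon.

What might one expect from these structures alone? A forecaster reasoned that the two oxygen atoms would push lone-pair density into the empty orbital of Si8. The forecaster concluded that Si8 would then be less electrophilic than a silicon with no such groups. It reasoned that this would weaken the first contact with the Si2-H2 bond and that a real barrier should appear. The forecaster argued that a hydridic H2 should suit that electrophilic silicon and keep the climb in check.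

For the reaction energy, the forecaster reasoned that one silicon-hydrogen bond traded for a new silicon-silicon bond and a new silicon-hydrogen bond should release plenty of energy. It expected the comfort that the methoxy groups give the divalent silicon to vanish on insertion. That loss should cut the energy released, and the step should still end clearly below its start.

Now to your question, with one convention first: unless something else is named, an energy here is an electronic energy at ωB97M-V/def2-TZVP on geometries from B3LYP-D3(BJ)/def2-SVP in the gas phase, and a barrier is counted from the separated molecules. The calculation gives a barrier of 23.8 kcal/mol in electronic energy above the separated molecules at ωB97M-V/def2-TZVP//B3LYP-D3(BJ)/def2-SVP in the gas phase. The blind forecast of 11.0 kcal/mol for the barrier in electronic energy above the separated molecules at ωB97M-V/def2-TZVP//B3LYP-D3(BJ)/def2-SVP in the gas phase was 12.8 kcal/mol too low.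

Your second question has more than one answer. A fresh count yields a barrier of 27.5 kcal/mol in electronic energy above the complex of the two partners at ωB97M-V/def2-TZVP//B3LYP-D3(BJ)/def2-SVP in the gas phase. The two zeros can also be compared on the surface where the geometries were optimised. Counted from the complex of the two partners the barrier in electronic energy at B3LYP-D3(BJ)/def2-SVP in the gas phase is 6.2 kcal/mol higher than counted from the separated molecules. The depth of the complex is no sharp number here: in a double-zeta basis close partners borrow each other's basis functions, and that lowers both the complex and the transition state by a few kcal/mol against the separated molecules.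

Next, keep every structure as it stands and change only the method that evaluates the energy. With the saddle point and the minima on both sides kept as optimised at B3LYP-D3(BJ)/def2-SVP, the barrier in electronic energy above the separated molecules in the gas phase comes to 23.7 kcal/mol at B3LYP-D3(BJ)/def2-SVP, 31.4 kcal/mol at B3LYP/6-31G(d), 18.6 kcal/mol at PBE0-D3(BJ)/def2-SVP, 17.7 kcal/mol at PBE0-D3(BJ)/def2-TZVP and 23.8 kcal/mol at ωB97M-V/def2-TZVP. Going through the shifts one by one, set against B3LYP-D3(BJ)/def2-SVP, B3LYP/6-31G(d)//B3LYP-D3(BJ)/def2-SVP raises the barrier, counted from the separated molecules, by 7.7 kcal/mol, both in electronic energy in the gas phase. Next, set against B3LYP-D3(BJ)/def2-SVP, PBE0-D3(BJ)/def2-SVP//B3LYP-D3(BJ)/def2-SVP lowers the barrier, counted from the separated molecules, by 5.1 kcal/mol, both in electronic energy in the gas phase. And finally, set against B3LYP-D3(BJ)/def2-SVP, PBE0-D3(BJ)/def2-TZVP//B3LYP-D3(BJ)/def2-SVP lowers the barrier, counted from the separated molecules, by 6.0 kcal/mol, both in electronic energy in the gas phase.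

That leaves the question of where the step leads. The step ends with a reaction energy in electronic energy between the separate, relaxed molecules of the two sides at ωB97M-V/def2-TZVP//B3LYP-D3(BJ)/def2-SVP in the gas phase that comes to -24.9 kcal/mol. The blind forecast of -34.0 kcal/mol for the reaction energy in electronic energy between the separate, relaxed molecules of the two sides at ωB97M-V/def2-TZVP//B3LYP-D3(BJ)/def2-SVP in the gas phase was 9.1 kcal/mol too low. Its path holds a reaction energy in electronic energy between the minima at the two ends of the path at ωB97M-V/def2-TZVP//B3LYP-D3(BJ)/def2-SVP in the gas phase that comes to -21.3 kcal/mol. The optimisation method reports a reaction energy in electronic energy between the minima at the two ends of the path at B3LYP-D3(BJ)/def2-SVP in the gas phase that comes to -21.3 kcal/mol.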